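The first thought on seeing `C[C:4](=[NH:6])[O:5][CH2:8]/[CH:2]=[CH:7]/c1cccc(F)c1>>C[C:4]([NH:6][C@@H:7](c1cccc(F)c1)[CH:2]=[CH2:8])=[O:5]` goes to the chain of six atoms that runs from the imidate nitrogen to the alkene carbon bearing the aryl ring. The step drawn here, read from left to right, is a [3,3]-sigmatropic rearrangement of an allylic imidate to an amide (the Overman type). On the left, N6 is doubly bonded to C4, and C4 also carries a methyl group and O5. O5 is joined to the methylene carbon C8, C8 is joined to C2, and C2 is doubly bonded to C7, which bears a benzene ring with a fluorine in the meta position. On the right, N6 is joined to C7, C4 is doubly bonded to O5, and C2 is doubly bonded to C8, now a methylene end. N6 carries one hydrogen on both sides. N6-C7 forms and O5-C8 breaks. Around the chain, C4-O5 rises to a double bond and N6-C4 drops to a single bond, while C8-C2 rises to a double bond and C2-C7 drops to a single bond.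

The forecaster pictured N6 attacking C7 as O5-C8 gave way in one event, and it assumed no intermediate on the way. It judged that the new carbon-oxygen double bond and the amide would make the step clearly downhill. The forecaster argued that this driving force would pull the transition state somewhat toward the reactant side. The forecaster reasoned that the aryl ring on C7 would be the important substituent. It reasoned that positive character would build on the allylic fragment and spread into that ring, since O5-C8 should be largely broken while N6-C7 should be only partly made. The forecaster expected the meta fluorine to blunt this effect a little. It reasoned that the aryl group would still loosen the transition state, and it expected the forming nitrogen-carbon bond to stretch. The same group should ease the barrier against the loss of conjugation that the migrating double bond would suffer. The forecaster concluded with one figure for the barrier and one length for each of N6-C7 and O5-C8. It expected a transition state roughly midway between reactant and product.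

The energies rest on one convention: unless something else is named, an energy here is an electronic energy with zero-point energy at ωB97M-V/def2-TZVP on geometries from B3LYP-D3(BJ)/def2-SVP in the gas phase and a barrier is counted from the reactant at its lowest located minimum. Between the two ends of the step stands a reaction energy that comes to -14.3 kcal/mol between the reactant and the product, each at its lowest located minimum, in electronic energy with zero-point energy at ωB97M-V/def2-TZVP//B3LYP-D3(BJ)/def2-SVP in the gas phase. The height of the saddle point is the next question. The calculation places the step at a 39.7 kcal/mol barrier above the reactant at its lowest located minimum, in electronic energy with zero-point energy at ωB97M-V/def2-TZVP//B3LYP-D3(BJ)/def2-SVP in the gas phase. The blind forecast of 27.0 kcal/mol for the barrier in electronic energy with zero-point energy above the reactant at its lowest located minimum at ωB97M-V/def2-TZVP//B3LYP-D3(BJ)/def2-SVP in the gas phase proved 12.7 kcal/mol too low. The path has a single stage.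

In the optimised structure of the saddle point, the six atoms of the ring lie roughly as in the chair form of cyclohexane. The forming bond is measured against the amide, with N6-C7 at 1.47 Å at the product end of the path. The saddle point shows N6-C7 at 2.16 Å at the transition state; the forecast of 2.20 Å for N6-C7 proved 0.04 Å too long, which counts as a hit. The breaking bond starts out with O5-C8 at 1.44 Å at the reactant end of the path. In the ring at the saddle point stands O5-C8 at 1.99 Å at the transition state. For this bond, the forecast of 1.92 Å for O5-C8 proved 0.07 Å too short, which counts as a hit.

The state of each bond at the saddle point has a second measure: by bond order is meant the Wiberg bond order in the IAO basis, by charge the IAO charge, at B3LYP-D3(BJ)/def2-SVP. The two bonds that form and break show a bond order of 0.32 for N6-C7 at the transition state and a bond order of 0.37 for O5-C8. On the side of N6, C4 and O5 the ring has a bond order of 1.51 for N6-C4 and a bond order of 1.38 for C4-O5. On the side of C8, C2 and C7 it has a bond order of 1.46 for C8-C2 and a bond order of 1.42 for C2-C7. Charges give a further view of the two heteroatoms. The oxygen shows -0.34 e on O5 at the reactant end of the path against -0.45 e on O5 at the transition state. The nitrogen shows -0.52 e on N6 at the reactant end of the path against -0.47 e on N6 at the transition state. In terms of progress, N6-C7 stands at 33% of its change in bond order, and O5-C8 stands at 60% of its change in bond order. At the transition state, N6-C7 is less advanced than O5-C8. The two forming and breaking bonds have made 47% of their change in bond order on average at the transition state, with a synchronicity of 0.72 at the transition state. As to the place of the saddle point along the path, the blind forecast that the transition state would be central holds: this is a central transition state.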